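`N#C/[CH:9]=[CH:3]/[CH:1]=[CH2:7].CC(C)[CH:8]=[O:5]`

Draw the two partners and the reacting atoms are easy to find. The diene `[CH2:7]=[CH:1]/[CH:3]=[CH:9]/C#N` runs C7, C1, C3, C9, with a bare methylene end at C7 and the cyano group on C9. The aldehyde carbon C8 is double-bonded to O5 and carries the group that varies: `CC(C)[CH:8]=[O:5]` has an isopropyl group there, `[O:5]=[CH:8]C1CC1` a cyclopropyl ring. Two bonds form, C9-C8 and C7-O5, so a six-membered ring closes with the oxygen in it. C3-C1 rises to a double bond, while C9-C3, C1-C7 and C8-O5 each drop to a single bond. The change sits directly on C8, an atom that gains a bond.

From the structures alone one would expect this group to matter in two ways. The forecaster pictured the two methyls of the isopropyl group taking up more room near C3 and C1 than the cyclopropyl ring would. It reasoned that C8 would pass through a state with some cationic character. It thought that a cyclopropyl ring should stabilise such a carbon better than an isopropyl group. It also argued that the same ring would stabilise the starting aldehyde too, and that this would cancel part of the advantage. The forecaster concluded that the cyclopropyl member would have the lower barrier, and it guessed a size for the gap as well.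

Barriers are counted from the separated molecules; unless something else is named they are given in electronic energy, in the gas phase, at ωB97M-V/def2-TZVP//B3LYP-D3(BJ)/def2-SVP. The order of the two barriers: the blind forecast that the cyclopropyl member would have the lower barrier does not hold: the barrier in electronic energy above the separated molecules at ωB97M-V/def2-TZVP//B3LYP-D3(BJ)/def2-SVP in the gas phase for the isopropyl member, 26.2 kcal/mol, is lower than that for the cyclopropyl member, 27.5 kcal/mol. The blind forecast of 1.5 kcal/mol for the gap by which the cyclopropyl member would lie below the other, both barriers taken in electronic energy above the separated molecules at ωB97M-V/def2-TZVP//B3LYP-D3(BJ)/def2-SVP in the gas phase, came out 2.8 kcal/mol too large. With the isopropyl group on C8 in place of the cyclopropyl ring, the barrier in electronic energy above the separated molecules at ωB97M-V/def2-TZVP//B3LYP-D3(BJ)/def2-SVP in the gas phase of the isopropyl member lies 1.3 kcal/mol below that of the cyclopropyl member.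

Now to each member's transition state. The reacting atoms form a ring of six atoms in both, in the endo arrangement. The group stands on C8. The bonds to ask about are C9-C8, which ends at that atom, and then C7-O5, the other new bond. Bond orders are Wiberg bond orders in the IAO basis, at B3LYP-D3(BJ)/def2-SVP. The two members are about the same in the mean share of their change in bond order that the two forming bonds have made, the share of its change in bond order that C9-C8 has made, the share of its change in bond order that C7-O5 has made and the synchronicity, all at the transition state. Within the isopropyl member, C7-O5 and C9-C8 are about equally far along at the transition state of the isopropyl member. Along the path, the transition state is central in both members.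

Both members end in a six-membered ring with a double bond between C3 and C1. Between the two ends of the step, the reaction energy in electronic energy between the separate, relaxed molecules of the two sides at ωB97M-V/def2-TZVP//B3LYP-D3(BJ)/def2-SVP in the gas phase for the cyclopropyl member, -21.5 kcal/mol, is higher than that for the isopropyl member, -24.5 kcal/mol. One further pair of barriers closes the comparison: the barrier in electronic energy above the separated molecules at B3LYP-D3(BJ)/def2-SVP in the gas phase for the cyclopropyl member, 23.1 kcal/mol, is higher than that for the isopropyl member, 21.7 kcal/mol.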